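Student: How high is the barrier of this allyl shift, and which of the several numbers quoted for it is "the barrier"?

Tutor: Start with the drawing, `COC(=O)c1c[c:3]([O:11][CH2:9][CH:7]=[CH2:2])[cH:1][cH:6][cH:4]1>>COC(=O)C1=C[C:3](=[O:11])[C@@H:1]([CH2:2][CH:7]=[CH2:9])[CH:6]=[CH:4]1`. The reactant `[CH2:2]=[CH:7][CH2:9][O:11][c:3]1[cH:1][cH:6][cH:4]c(C(=O)OC)c1` is a benzene ring that carries an allyloxy group on C3 and a methyl ester group two ring positions away. C1 is the ring carbon next to C3, and it bears only a hydrogen. The allyl chain runs from O11 through C9 and C7 to the terminal carbon C2. In this step the bond C1-C2 forms and the bond O11-C9 breaks. In the product `[CH2:9]=[CH:7][CH2:2][C@H:1]1[CH:6]=[CH:4]C(C(=O)OC)=C[C:3]1=[O:11]` C3-O11 rises to a double bond, C9-C7 rises to a double bond, and C7-C2 drops to a single bond. The atoms C1, C3, O11, C9, C7 and C2 make up the six-membered ring of the transition state, which has the boat shape.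

From the structures alone, the forecaster reasoned that the cost should come from the ring giving up part of its aromatic stabilisation and from forcing six atoms into a cyclic array. It thought that the boat would add eclipsing and poorer overlap at the new carbon-carbon bond. The forecaster judged that the ester group should make C1 a weaker nucleophile, and that this would add somewhat to the climb. For the reaction energy, the forecaster argued that the new carbon-carbon bond and the carbonyl would nearly repay the lost stabilisation of the ring, and that the ester's conjugation should recover a bit further.

Now we need a convention: energies are given in electronic energy at ωB97M-V/def2-TZVP//B3LYP-D3(BJ)/def2-SVP in the gas phase, unless something else is named, and a barrier is counted from the reactant at its lowest located minimum. For this saddle point the calculation gives a barrier in electronic energy above the reactant at its lowest located minimum at ωB97M-V/def2-TZVP//B3LYP-D3(BJ)/def2-SVP in the gas phase that comes to 46.0 kcal/mol. On the height of the climb, the blind forecast of 38.0 kcal/mol for the barrier in electronic energy above the reactant at its lowest located minimum at ωB97M-V/def2-TZVP//B3LYP-D3(BJ)/def2-SVP in the gas phase came out 8.0 kcal/mol too low. Across the step, the two sides are separated by a reaction energy in electronic energy between the separate, relaxed molecules of the two sides at ωB97M-V/def2-TZVP//B3LYP-D3(BJ)/def2-SVP in the gas phase that comes to 11.3 kcal/mol. The blind forecast of 4.0 kcal/mol for the reaction energy in electronic energy between the separate, relaxed molecules of the two sides at ωB97M-V/def2-TZVP//B3LYP-D3(BJ)/def2-SVP in the gas phase came out 7.3 kcal/mol too low.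

That was the bare electronic energy, and other kinds of energy can be quoted for the same saddle point. Zero-point energy is the vibrational energy that a molecule keeps even in its lowest vibrational state. Adding it, going from electronic energy to electronic energy with zero-point energy at B3LYP-D3(BJ)/def2-SVP in the gas phase lowers the barrier, counted from the reactant at its lowest located minimum, by 1.9 kcal/mol. One kind further, going from electronic energy to enthalpy at B3LYP-D3(BJ)/def2-SVP in the gas phase lowers the barrier, counted from the reactant at its lowest located minimum, by 2.1 kcal/mol. With the harmonic free energy the same saddle point has a barrier in free energy (harmonic, 1 atm) above the reactant at its lowest located minimum at ωB97M-V/def2-TZVP//B3LYP-D3(BJ)/def2-SVP in the gas phase that comes to 44.9 kcal/mol. Treating the low modes after Grimme leaves a barrier in free energy (low modes after Grimme, 1 atm) above the reactant at its lowest located minimum at ωB97M-V/def2-TZVP//B3LYP-D3(BJ)/def2-SVP in the gas phase that comes to 44.6 kcal/mol. Changing the standard state as well leads to a barrier in free energy (low modes after Grimme, 1 M) above the reactant at its lowest located minimum at ωB97M-V/def2-TZVP//B3LYP-D3(BJ)/def2-SVP in the gas phase that comes to 44.6 kcal/mol.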